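The groups at the reacting atoms can be read from the reaction as drawn: `CCC(=O)[C@H:3]1[C:7](=O)[O:4][C:2]1=C(C)C>>CCC(=O)[CH:3]=[C:2]=C(C)C.O=[C:7]=[O:4]`. As drawn, from left to right, this step is a loss of carbon dioxide from a 4-alkylidene beta-lactone to an allene. The reactant `CCC(=O)[C@H:3]1[C:7](=O)[O:4][C:2]1=C(C)C` is built on a four-membered ring of C3, C7, O4 and C2. C3 carries one hydrogen and a propanoyl group, whose carbonyl carbon is bonded directly to the ring, and C3 is a stereocentre as drawn. C7 is the carbonyl carbon of the ring, with its carbonyl oxygen outside the ring. O4 links C7 to C2. C2 bears no hydrogen and has an exocyclic double bond to a carbon with two methyl groups. Two ring bonds break in this step: C3-C7 and O4-C2. C3-C2 rises to a double bond, giving the allene `CCC(=O)[CH:3]=[C:2]=C(C)C`, in which C2 is doubly bonded on both sides. C7-O4 rises to a double bond, and C7 now stands at the centre of carbon dioxide, `O=C=O`. On geometries from B3LYP-D3(BJ)/def2-SVP throughout: electronic energies in the gas phase, with barriers from the reactant at its lowest located minimum. From B3LYP/def2-SVP to B3LYP-D3(BJ)/def2-SVP this step's barrier goes from 41.2 kcal/mol to 40.3 kcal/mol: by -0.9 kcal/mol. In its class, 60 steps computed alike, the same change comes to -0.8 kcal/mol in the median and to between -1.4 kcal/mol and -0.4 kcal/mol in eight of ten: this step lies inside that span. A next step of this class computed alike: its barrier at B3LYP/def2-SVP plus the class's median, give or take 0.6 kcal/mol, is what to expect at B3LYP-D3(BJ)/def2-SVP: it held in eight of ten or more of these steps. Taken as it is, this step's barrier at B3LYP/def2-SVP misses the one at B3LYP-D3(BJ)/def2-SVP by 0.9 kcal/mol; with the median added it reads 40.4 kcal/mol and misses by 0.1 kcal/mol: within the allowance. This step is one of the 60 steps counted.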